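Here is the step on the board: `C[C:4](/[CH:8]=[N:9]/c1ccco1)=[N+:2]=[N-:7]>>C[c:4]1[cH:8][n:9](-c2ccco2)[n:7][n:2]1`. What has to be made and what has to be broken? N9-N7 forms, and that is the one new bond; no bond breaks as drawn, and no atom leaves the molecule. C8-C4 rises to a double bond once you write the product with alternating bonds, and N9-C8 and C4-N2 drop to single bonds in that same drawing.

Now walk through the reactant atom by atom. Where are the formal charges? N2 bears the plus and N7 the minus, and with C4 these two atoms make up the diazo group. C4 also holds a methyl group and is joined to C8. C8 carries one hydrogen and is double-bonded to N9, so this part of the molecule is an imine. N9 carries the furan ring, attached through the ring carbon next to the oxygen.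

Follow the chain from one end to the other: N7, N2, C4, C8, N9. That makes five atoms in an open chain, so a bond between its two ends closes a ring of five.

What does the product look like? It is a triazole, a five-membered ring holding C4, C8, N9, N7 and N2, and its drawing shows no formal charges. The methyl group stays on C4, the hydrogen stays on C8, and the furan ring stays on N9, which is now a ring nitrogen bonded to N7. Is a second molecule involved? No: reactant and product have the same atoms, so one molecule simply turns into its isomer. The furan ring bears no labels, and none of its bonds is among those that change.

How high is the saddle point between these two structures? Each number in a solvent rests on single points at the gas-phase geometries, in electronic energy at B3LYP-D3(BJ)/def2-SVP, and is set against the gas phase; the barrier is counted from the minimum at the reactant end of the path; up to 0.5 kcal/mol counts as about the same. The ring closure comes with a barrier of 8.5 kcal/mol in the gas phase. For acetonitrile, the conductor-like model raises the barrier by 1.1 kcal/mol; SMD raises it by 0.4 kcal/mol: the second counts as about the same as in the gas phase. For toluene, the conductor-like model raises the barrier by 0.6 kcal/mol; SMD lowers it by 0.2 kcal/mol: the second counts as about the same as in the gas phase. Acetonitrile and toluene leave the barrier about where the other does, 0.5 kcal/mol apart, both in the conductor-like model. Charges are IAO charges. The labelled atoms are C4, N2 and N7 of the diazo group with C8 and N9 of the imine, and the bonds that change at them are N9-N7, C8-C4, N9-C8, C4-N2 and N2-N7. The labelled atoms bear 0.29 e less charge, whatever its sign, at the transition state than at the reactant end of the path. Of every 100 steps computed alike whose labelled atoms bear over 0.10 e less charge, signs aside, at the transition state, acetonitrile in the conductor-like model lowers the barrier in 31, leaves it about the same in 35 and raises it in 34: this step is one of the 34 with the higher barrier; in SMD acetonitrile leaves this step's barrier about the same.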